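`CC(C)[C:4]#[CH:3].C[S:8][OH:6]`

An isopropyl group sits on C4 of the alkyne, and C3, the other end of the triple bond, carries its own hydrogen. In the second molecule the sulfur S8 bears a methyl group and O6, and O6 bears the hydrogen H6. The reaction as drawn is `CC(C)[C:4]#[CH:3].C[S:8][OH:6]>>CC(C)/[CH:4]=[CH:3]/[S@@:8](C)=[O:6]`.

What happens between these two molecules?

The step drawn here, read from left to right, is a syn addition of a sulfenic acid to an alkyne over five centres, giving the vinyl sulfoxide.

Two bonds form, C4-H6 and C3-S8, and O6-H6 breaks. C4-C3 is drawn as a triple bond on the left and as a double bond on the right, and S8-O6 goes from a single bond to a double bond. On the right, S8 carries the methyl group, O6 and C3, and C4 carries the isopropyl group and the former H6.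

Where do the structures of the path come from? The saddle point and the minima on both sides were optimised at B3LYP-D3(BJ)/def2-SVP. Two further levels, PBE0-D3(BJ)/def2-SVP and PBE0-D3(BJ)/def2-TZVP, are single points on those structures.

How high is the barrier at the level that found the saddle point? Unless the sentence names something else, read every energy as electronic energy at B3LYP-D3(BJ)/def2-SVP in the gas phase and every barrier as measured from the separated molecules. For the step as drawn, the calculation gives a barrier of 10.1 kcal/mol in electronic energy above the separated molecules at B3LYP-D3(BJ)/def2-SVP in the gas phase.

What do the two single points say about the same saddle point? With the functional exchanged and the basis set kept, the step has a barrier of 7.4 kcal/mol in electronic energy above the separated molecules at PBE0-D3(BJ)/def2-SVP//B3LYP-D3(BJ)/def2-SVP in the gas phase. The last of the three levels yields a barrier of 8.2 kcal/mol in electronic energy above the separated molecules at PBE0-D3(BJ)/def2-TZVP//B3LYP-D3(BJ)/def2-SVP in the gas phase.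

Now the two ends of the step: what separates the molecules on the left from the molecule on the right? The level of the geometry assigns the step a reaction energy of -25.7 kcal/mol in electronic energy between the separate, relaxed molecules of the two sides at B3LYP-D3(BJ)/def2-SVP in the gas phase. Next comes a reaction energy of -30.2 kcal/mol in electronic energy between the separate, relaxed molecules of the two sides at PBE0-D3(BJ)/def2-SVP//B3LYP-D3(BJ)/def2-SVP in the gas phase. The third level assigns it a reaction energy of -37.2 kcal/mol in electronic energy between the separate, relaxed molecules of the two sides at PBE0-D3(BJ)/def2-TZVP//B3LYP-D3(BJ)/def2-SVP in the gas phase.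

How far does each single point stand from the level of the geometry in the barrier? Taking the levels in the same order, in electronic energy in the gas phase, the change from B3LYP-D3(BJ)/def2-SVP to PBE0-D3(BJ)/def2-SVP//B3LYP-D3(BJ)/def2-SVP lowers the barrier, counted from the separated molecules, by 2.7 kcal/mol. For the last of them, in electronic energy in the gas phase, the change from B3LYP-D3(BJ)/def2-SVP to PBE0-D3(BJ)/def2-TZVP//B3LYP-D3(BJ)/def2-SVP lowers the barrier, counted from the separated molecules, by 1.9 kcal/mol. Outside that comparison, ωB97M-V/def2-TZVP, which benchmarks usually find more accurate, gives this step a barrier of 15.9 kcal/mol on the same geometries. For steps of this kind ωB97M-V/def2-TZVP puts the reaction energy about 6 kcal/mol higher than PBE0-D3(BJ)/def2-TZVP does, which would make it about -31 kcal/mol for this step.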